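A: The forecaster saw the drawn structures, the list of bonds that change, the level and the medium, and no number of the calculation. The reactant is `O=CC(O)C=O` and the product is `[CH-]=[O+][C@@H]1O[C@H]1O`.

B: Read the change off the labelled drawing for me.

A: `O[CH:7]([CH:9]=[O:6])[CH:3]=[O:5]>>O[C@@H:7]1[O:6][C@H:9]1[O+:5]=[CH-:3]`. C7 bears the hydroxyl group and both aldehyde groups. C7-O6 forms and C9-O5 forms. C7-C3 breaks. C7, O6 and C9 end up as a ring of three atoms in the product, and the formyl unit hangs on C9 through O5, drawn with a positive formal charge on O5 and a negative one on C3.

B: What did the forecaster make of that product?

A: The forecaster reasoned that separated charges and a small cyclic ether should put the product high above the open dialdehyde. It reasoned that a step climbing toward such a product should have a transition state close to that product. The forecaster thought the hydroxyl group on C7 could not make up for a breaking carbon-carbon bond. The barrier was therefore expected to be very large, and the forecaster argued that no orbital-allowed route would ease it.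

B: And the two new carbon-oxygen bonds?

A: Both were expected to be fairly short already. The forecaster judged that C7-O6 should be the more advanced, since it thought that ring closure would push the formyl unit out. It reasoned that C9-O5 would trail and should be the longer of the two.

B: Then to the saddle point itself. What does the epoxide contact look like there?

A: The reacting atoms form a ring of five atoms, and the optimised structure has a C7-O6 distance of 1.97 Å at the transition state. On that contact, the forecast of 1.80 Å for C7-O6 was 0.17 Å too short.

B: The other oxygen?

A: The calculation finds a C9-O5 distance of 1.56 Å. The forecast of 1.95 Å for C9-O5 was 0.39 Å too long.

B: And the carbon-carbon bond that has to go?

A: It starts with a C7-C3 distance of 1.53 Å at the reactant end of the path and the saddle point shows a C7-C3 distance of 2.53 Å at the transition state.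

B: Lengths are one measure. How far has each bond come electronically?

A: A word on terms: by bond order is meant the Wiberg bond order in the IAO basis, by charge the IAO charge, at B3LYP-D3(BJ)/def2-SVP. On that count, C7-O6 has made 45% of its change in bond order at the transition state, and C9-O5 has made 76% of its change in bond order. The forecast that C7-O6 would be the more advanced, with C9-O5 trailing and longer, does not hold. For the breaking bond, C7-C3 has made 87% of its change in bond order.

B: Averaged over the three?

A: The three forming and breaking bonds have made 70% of their change in bond order on average. As to where the saddle point lies on the path, the blind forecast that the transition state would be late holds: the transition state is late.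

B: Which motion carries the system over the top?

A: The structure has a single imaginary frequency of 376i cm-1, and within that mode C7-O6 makes up 51% of the stretching of the three forming and breaking bonds in the imaginary mode.

B: Does C3 show the carbanion drawn in the product?

A: In the computed charges there is a charge of 0.25 e on C3 at the reactant end of the path and a charge of -0.16 e on C3 at the transition state.

B: Now the energies. State the convention.

A: For what comes next, the level is M06-2X/def2-TZVP//B3LYP-D3(BJ)/def2-SVP in the gas phase and the energies are given in electronic energy, unless something else is named; a barrier is counted from the minimum at the reactant end of the path. The two ends of the path are separated by a reaction energy of 69.9 kcal/mol in electronic energy between the minima at the two ends of the path at M06-2X/def2-TZVP//B3LYP-D3(BJ)/def2-SVP in the gas phase.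

B: And the height of the saddle point?

A: The climb comes out as a barrier in electronic energy above the minimum at the reactant end of the path at M06-2X/def2-TZVP//B3LYP-D3(BJ)/def2-SVP in the gas phase that comes to 93.9 kcal/mol. Set against this number, the blind forecast of 70.0 kcal/mol for the barrier in electronic energy above the minimum at the reactant end of the path at M06-2X/def2-TZVP//B3LYP-D3(BJ)/def2-SVP in the gas phase was 23.9 kcal/mol too low.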